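`Fc1c(F)c(F)c(-c2ccc[n:6]c2)c(F)c1F.[CH2:5]1[O:7][O:9]1`

We start with what is drawn on the board. The pyridine nitrogen N6 carries no substituent and has a ring carbon on either side. The carbon next but one to N6 carries a phenyl ring with five fluorines on it. The partner is a three-membered ring of C5, O7 and O9, in which the two oxygens are bonded to each other and each is bonded to the methylene carbon C5. Here is the whole change as drawn: `Fc1c(F)c(F)c(-c2ccc[n:6]c2)c(F)c1F.[CH2:5]1[O:7][O:9]1>>Fc1c(F)c(F)c(-c2ccc[n+:6]([O-:7])c2)c(F)c1F.[CH2:5]=[O:9]`. As drawn, from left to right, this step is an oxidation of a pyridine at nitrogen to its N-oxide by a dioxirane.

Reading the two sides against each other, N6-O7 forms, while O7-O9 breaks and O7-C5 breaks. O9-C5 rises to a double bond. The product ring has a formal positive charge on N6, and O7 has a formal negative charge.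

How high is the saddle point between these two sides? Which kind of energy do we quote for it, and from which zero do we count? We have one saddle point here, and we want to walk through the numbers that belong to it. For a common footing, energies are given in electronic energy at ωB97M-V/def2-TZVP//B3LYP-D3(BJ)/def2-SVP in the gas phase and a barrier is counted from the separated molecules, unless something else is named.

We begin with a barrier that comes to 22.3 kcal/mol in electronic energy above the separated molecules at ωB97M-V/def2-TZVP//B3LYP-D3(BJ)/def2-SVP in the gas phase. Zero-point energy is the vibrational energy that a molecule keeps even in its lowest vibrational state. With that term included, we have a barrier that comes to 22.2 kcal/mol in electronic energy with zero-point energy above the separated molecules at ωB97M-V/def2-TZVP//B3LYP-D3(BJ)/def2-SVP in the gas phase. Enthalpy is next on the board, with a barrier that comes to 22.1 kcal/mol in enthalpy above the separated molecules at ωB97M-V/def2-TZVP//B3LYP-D3(BJ)/def2-SVP in the gas phase. Then we write down a barrier that comes to 32.5 kcal/mol in free energy (harmonic, 1 atm) above the separated molecules at ωB97M-V/def2-TZVP//B3LYP-D3(BJ)/def2-SVP in the gas phase. The low modes get their own treatment in a barrier that comes to 33.8 kcal/mol in free energy (low modes after Grimme, 1 atm) above the separated molecules at ωB97M-V/def2-TZVP//B3LYP-D3(BJ)/def2-SVP in the gas phase. What about the standard state? The harmonic treatment now gives a barrier that comes to 30.7 kcal/mol in free energy (harmonic, 1 M) above the separated molecules at ωB97M-V/def2-TZVP//B3LYP-D3(BJ)/def2-SVP in the gas phase. Grimme's treatment of the low modes gives a barrier that comes to 31.9 kcal/mol in free energy (low modes after Grimme, 1 M) above the separated molecules at ωB97M-V/def2-TZVP//B3LYP-D3(BJ)/def2-SVP in the gas phase.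

Now the starting point of the count. Everything on the board so far starts from the separated molecules. The two partners also form a complex at the reactant end of the path, and that minimum is a zero of its own. That zero gives the step a barrier that comes to 26.6 kcal/mol in electronic energy above the complex of the two partners at ωB97M-V/def2-TZVP//B3LYP-D3(BJ)/def2-SVP in the gas phase. The same complex gives a barrier that comes to 27.7 kcal/mol in free energy (harmonic, 1 M) above the complex of the two partners at ωB97M-V/def2-TZVP//B3LYP-D3(BJ)/def2-SVP in the gas phase.

How far apart do the two zeros lie? Counted from the complex of the two partners the barrier in electronic energy at B3LYP-D3(BJ)/def2-SVP in the gas phase is 6.4 kcal/mol higher than counted from the separated molecules. One caution: in a basis of this size each partner borrows the other's basis functions once the two are close, which lowers the complex and the transition state by a few kcal/mol against the separated molecules (basis-set superposition).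

Where does the step lead? The step shows a reaction energy of -35.6 kcal/mol in electronic energy between the minima at the two ends of the path at B3LYP-D3(BJ)/def2-SVP in the gas phase. The path ends with a reaction energy of -29.1 kcal/mol in electronic energy between the minima at the two ends of the path at ωB97M-V/def2-TZVP//B3LYP-D3(BJ)/def2-SVP in the gas phase.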